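`[cH:5]1[cH:6][cH:11][n:2][n:9][cH:7]1.C[Si](C)(C)O[CH:4]=[CH2:1]>>C[Si](C)(C)O[C@@H:4]1[C@H:7]2[CH:5]=[CH:6][C@H:11]([N:2]=[N:9]2)[CH2:1]1`

`[cH:5]1[cH:6][cH:11][n:2][n:9][cH:7]1.CC(=O)O[CH:4]=[CH2:1]>>CC(=O)O[C@H:4]1[C@@H:7]2[CH:5]=[CH:6][C@@H:11]([N:2]=[N:9]2)[CH2:1]1`

The pair shown is made of two reactions of a single class: each time, from left to right as drawn, a Diels-Alder reaction of an azine with an alkene or allene.

The single change between the two structures is the group on C4: trimethylsiloxy in the trimethylsiloxy member, acetoxy in the acetoxy member. On the left-hand side of each reaction stand two separate molecules: a six-membered ring of C5, C6, C11, N2, N9 and C7, with its two nitrogen atoms adjacent, and an alkene with C1 and C4 as its doubly bonded carbon atoms. The right-hand side is one bicyclic molecule in which C7 and C11 are bridged three times: by C5 and C6, by N9 and N2, and by C4 and C1. Two bonds form, C11-C1 and C7-C4, and they join the two molecules of the left-hand side. No bond between two atoms is lost. C1-C4 drops to a single bond. N2-N9 rises to a double bond. C5-C6 rises to a double bond. C11-N2, N9-C7, C6-C11 and C5-C7 drop to single bonds. On both sides the changed group is attached to C4 through its oxygen atom, and so it sits on an atom whose bonds change. The silicon atom of the trimethylsiloxy group and the carbonyl carbon of the acetoxy group stand one atom further off.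

In the solvent model no structure is relaxed again: reactants and products stand as optimised in the gas phase; reaction energies are ranked with their signs, the more negative being the lower, and not ranked at 1.0 kcal/mol or less apart; both reaction energies are defined alike: the difference between the separate, relaxed molecules of the two sides, with the left-hand side subtracted; what is compared throughout is the electronic reaction energy at B3LYP-D3(BJ)/def2-SVP.

In the gas phase, -7.1 kcal/mol is computed as the reaction energy of the trimethylsiloxy member, -9.0 kcal/mol as that of the acetoxy member; the two differ by 1.9 kcal/mol, with the acetoxy member the lower.

For the reaction energy in a conductor-like polarizable continuum model of acetonitrile the calculation returns -2.7 kcal/mol for the trimethylsiloxy member and -5.9 kcal/mol for the acetoxy member; the difference comes to 3.2 kcal/mol, and the lower value belongs to the acetoxy member.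

The difference, the acetoxy member's reaction energy less the trimethylsiloxy member's, is what a formal exchange would cost or give: the acetoxy member's reaction forwards together with the trimethylsiloxy member's backwards.

The shifts from the gas phase to the conductor-like model of acetonitrile are +4.4 kcal/mol (the trimethylsiloxy member) and +3.1 kcal/mol (the acetoxy member); the difference between the two changes by 1.3 kcal/mol, from -1.9 kcal/mol to -3.2 kcal/mol.

For 319 counted pairs from 277 reactions of the class, a reaction energy shifts by 1.5 kcal/mol in the median, a difference by 0.7 kcal/mol (sizes only); eight in ten differences change by 1.3 kcal/mol at most; ranking is possible in the gas phase for 233 pairs: in the conductor-like model of acetonitrile the ranking comes out the same in 207, opposite in none, too close to call in 26; the pairs counted for the class include this pair.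

For a pair of the class that was not counted, take the difference as it stands in the gas phase and use that value in the conductor-like model of acetonitrile: eight pairs out of ten stay within 1.3 kcal/mol; the lower member stays the lower in 207 of 233 pairs that can be ranked; one reaction energy alone shifts by 1.5 kcal/mol in the median, at least double the 0.7 kcal/mol of a difference; whether the continuum model is right in itself, these counts do not say.

The rule, applied to this pair, misses by 1.3 kcal/mol, within the 1.3 kcal/mol allowed; and the acetoxy member keeps the lower reaction energy from the gas phase to the conductor-like model of acetonitrile.

How often such an estimate holds was counted on some computed cases of the class; for further cases it may hold less often.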